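Let us put the bonds that have to be made and broken on the board, reading them off `CCC(=O)[C:4](/[CH:8]=[CH:6]\[CH:1]=[CH2:10])=[C:3]=[O:9]>>CCC(=O)[C:4]1=[CH:8][CH:6]=[CH:1][CH2:10][C:3]1=[O:9]`. C3-C10 is the new bond, and it closes the ring. C4-C8 rises to a double bond. C6-C1 rises to a double bond as well. C3-C4 drops to a single bond, C8-C6 drops to a single bond, and C1-C10 drops to a single bond.

As drawn, from left to right, this step is a six-electron ring closure of a dienylketene to a cyclohexa-2,4-dienone.

Now, what do we mean when we say "the barrier" of this step? There is one saddle point, and we can quote it as several numbers. Which kind of energy do we write down? How far does the number move from one kind to the next? And from which minimum do we start counting?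

We need a convention before anything goes up on the board. Energies are given in electronic energy at ωB97M-V/def2-TZVP//B3LYP-D3(BJ)/def2-SVP in the gas phase, unless something else is named, and a barrier is counted from the reactant at its lowest located minimum.

For the saddle point we begin with a barrier in electronic energy above the reactant at its lowest located minimum at ωB97M-V/def2-TZVP//B3LYP-D3(BJ)/def2-SVP in the gas phase that comes to 13.1 kcal/mol.

Then we take the kinds of energy in turn, one line each. With the zero-point term on board we have a barrier in electronic energy with zero-point energy above the reactant at its lowest located minimum at ωB97M-V/def2-TZVP//B3LYP-D3(BJ)/def2-SVP in the gas phase that comes to 13.3 kcal/mol. The next line carries a barrier in enthalpy above the reactant at its lowest located minimum at ωB97M-V/def2-TZVP//B3LYP-D3(BJ)/def2-SVP in the gas phase that comes to 12.3 kcal/mol. Below it we write a barrier in free energy (harmonic, 1 atm) above the reactant at its lowest located minimum at ωB97M-V/def2-TZVP//B3LYP-D3(BJ)/def2-SVP in the gas phase that comes to 15.7 kcal/mol. Seen as a shift, going from electronic energy to free energy (harmonic, 1 atm) at B3LYP-D3(BJ)/def2-SVP in the gas phase raises the barrier, counted from the reactant at its lowest located minimum, by 2.6 kcal/mol.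

Low modes deserve a word here. The treatment after Grimme gives each vibration an entropy between that of a harmonic oscillator and that of a free rotor, closer to the rotor the softer the vibration, while zero-point energy and enthalpy stay harmonic. With that treatment the board carries a barrier in free energy (low modes after Grimme, 1 atm) above the reactant at its lowest located minimum at ωB97M-V/def2-TZVP//B3LYP-D3(BJ)/def2-SVP in the gas phase that comes to 14.8 kcal/mol.

The standard state is the remaining item on our list. The harmonic line now shows a barrier in free energy (harmonic, 1 M) above the reactant at its lowest located minimum at ωB97M-V/def2-TZVP//B3LYP-D3(BJ)/def2-SVP in the gas phase that comes to 15.7 kcal/mol. Its partner with the soft modes treated after Grimme shows a barrier in free energy (low modes after Grimme, 1 M) above the reactant at its lowest located minimum at ωB97M-V/def2-TZVP//B3LYP-D3(BJ)/def2-SVP in the gas phase that comes to 14.8 kcal/mol.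

What about the starting point? The minimum at the reactant end of the path is a starting point of its own. For that minimum we write a barrier in electronic energy above the minimum at the reactant end of the path at ωB97M-V/def2-TZVP//B3LYP-D3(BJ)/def2-SVP in the gas phase that comes to 10.7 kcal/mol.

Where does the step lead? It ends at the ring ketone on the right of our drawing, with a reaction energy of -25.5 kcal/mol in electronic energy between the minima at the two ends of the path at ωB97M-V/def2-TZVP//B3LYP-D3(BJ)/def2-SVP in the gas phase. Beside it we place a reaction energy of -26.1 kcal/mol in electronic energy between the minima at the two ends of the path at B3LYP-D3(BJ)/def2-SVP in the gas phase.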